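The forecaster thought at once of the two new bonds in `C(/C)(=N\N=C1\SCC(=O)N1C(c1ccccc1)=O)CC[CH:4]=[CH2:8].[C:3](c1ccc(cc1)F)#[N+:1][O-:2]>>c1cccc(C(=O)N2/C(=N\N=C(\C)CC[C@@H:4]3[O:2][N:1]=[C:3]([CH2:8]3)c3ccc(cc3)F)SCC2=O)c1`. The forecaster was given the drawings, the changing bonds, the method and what was asked, and no number. The forecaster reasoned that these bonds would form at different rates. It reasoned that C8 would be unhindered and that C3 would be the softer end of the nitrile oxide. The forecaster concluded that the carbon-carbon bond should run ahead of the carbon-oxygen bond. The forecaster expected C4 to meet O2 later and at a longer distance. The forecaster judged that a strongly exothermic ring formation should have an early transition state.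

The forecaster argued that the simple alkyl chain on the alkene would bring no strong polar acceleration. The forecaster assumed that the azine and thiazolidinone portion would have little direct electronic effect on the reacting centre. The forecaster pictured the large substrate binding the nitrile oxide through stacking and dipolar contacts. It reasoned that the dipole would have to move to the remote vinyl end and bend, and that part of this binding would be lost. The forecaster expected that loss to raise the barrier.

This is a cycloaddition of a nitrile oxide to a terminal alkene. In the drawn reactants C8 and C4 are the two alkene carbons of the substrate, and C3, N1 and O2 make up the nitrile oxide unit. As drawn, C8-C3 and C4-O2 form, C8-C4 turns into a single bond and C3-N1 drops to a double bond. The drawn product holds a new five-membered ring bearing the fluorophenyl group.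

The source of both geometries and energies is OrbMol v2 (a neural network potential). The potential imitates ωB97M-V with def2-TZVPD. Energies and geometries both include a correction from a small network trained on related steps at the potential's target DFT level. Values are gas-phase electronic energy, counted from the complex of the two partners. The step as a whole carries an energy of reaction of -45.3 kcal/mol, from start to end of the path. For the transition state the computation returns an activation barrier of 16.3 kcal/mol. The blind guess of 15.0 kcal/mol for the barrier proved 1.3 kcal/mol too low. The barrier is counted from one arrangement and conformer of the partners, and a lower one may exist.

The charges and the Wiberg bond orders stem from GFN2-xTB. At the saddle point the new bonds show a bond order of 0.26 for C8-C3 at the transition state and a bond order of 0.17 for C4-O2. Within the partners the same saddle point has a bond order of 1.70 for C8-C4, a bond order of 2.08 for C3-N1 and a bond order of 1.36 for N1-O2. The substrate has given up electron density at the transition state, and the fluorophenyl nitrile oxide has taken up electron density at the saddle point.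

In the product the new ring has C8-C3 measuring 1.50 Å at the product end and C4-O2 measuring 1.45 Å at the product end. At the saddle point the optimised structure has C8-C3 of length 2.18 Å at the saddle; the forecast of 2.21 Å for C8-C3 was 0.03 Å too long. Its partner in the ring shows C4-O2 of length 2.31 Å in the transition state; the forecast of 2.40 Å for C4-O2 ended up 0.09 Å too long.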